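The one bond that has to be made in `CC(C)O[C:5](/[CH:2]=[CH:3]\[CH:9]=[CH:7]\C)=[C:1]=O>>CC(C)O[C:5]1=[CH:2][CH:3]=[CH:9][C@H:7](C)[C:1]1=O` is C1-C7, and no bond has to be broken outright. As drawn, from left to right, this step is a six-electron ring closure of a dienylketene to a cyclohexa-2,4-dienone. The reactant `C/[CH:7]=[CH:9]/[CH:3]=[CH:2]\[C:5](=[C:1]=O)OC(C)C` is an open chain that runs from C1 through C5, C2, C3 and C9 to C7. As drawn, C1 has two double bonds, one to C5 and one to its oxygen. C5 carries the isopropoxy group, and C7 is a double-bonded carbon with one hydrogen and the methyl group. C7 is joined to C1, so a ring closes. The product `CC(C)O[C:5]1=[CH:2][CH:3]=[CH:9][C@H:7](C)[C:1]1=O` holds a six-membered ring. In it, C1 is a ketone carbon with single bonds to C5 and C7, and C7 is a stereocentre with one hydrogen and the methyl group. The isopropoxy group stays on C5. The double bonds have to move as well: C1-C5 drops to a single bond, C2-C3 drops to a single bond and C9-C7 drops to a single bond, while C5-C2 rises to a double bond and C3-C9 rises to a double bond.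

What the structures leave open is the energy between the two ends of the path and how far the bonds have moved at the transition state. For those energies, energies are given in electronic energy at B3LYP-D3(BJ)/def2-SVP in the gas phase, unless something else is named, and a barrier is counted from the minimum at the reactant end of the path. Throughout, bond orders are Wiberg bond orders in the IAO basis.

The atoms to watch are C1 and C7. In the calculation, at 2% of the stretch of the path in which the bonds change the electronic energy at B3LYP-D3(BJ)/def2-SVP in the gas phase is 0.9 kcal/mol above the minimum at the reactant end of the path, with C1-C7 at 2.57 Å (bond order 0.09). Where does the transition state lie? The transition state comes at 28% of the stretch of the path in which the bonds change. How high does it stand? The calculation puts the climb at a barrier of 1.7 kcal/mol in electronic energy above the minimum at the reactant end of the path at B3LYP-D3(BJ)/def2-SVP in the gas phase. Beside it stands a barrier of 4.5 kcal/mol in electronic energy above the minimum at the reactant end of the path at ωB97M-V/def2-TZVP//B3LYP-D3(BJ)/def2-SVP in the gas phase. How far has the bond change come at that point? Judged by how far the bond change has come at the transition state, 18% (under 40% early, over 60% late), the transition state is early; the per cent of the stretch says where it lies on the way, which is another measure. Along the path the bonds change in one stage.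

Where along the stretch does C1-C7 reach the middle of its change? C1-C7 is half changed at 53% of the stretch of the path in which the bonds change. The next place to look is C1-C7 once more, with the energy beside it. At 50% of the stretch of the path in which the bonds change the electronic energy at B3LYP-D3(BJ)/def2-SVP in the gas phase is 1.0 kcal/mol below the minimum at the reactant end of the path, with C1-C7 at 2.10 Å (bond order 0.45). The point at 50% of that stretch is not the path's end: its energy stands 34.1 kcal/mol above the minimum at the product end of the path. The step as a whole carries a reaction energy in electronic energy between the minima at the two ends of the path at B3LYP-D3(BJ)/def2-SVP in the gas phase that comes to -35.1 kcal/mol.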